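The bonds to be made and broken are read off the labels of the reaction `CC1N[CH:1](C)[CH2:5][N:6]=[CH:9]1>>CC(N[CH2:1]C)[CH:9]=[N+:6]=[CH-:5]`. The class of this step gathers steps that start from one molecule, drawn from two public data sets and recomputed at one level, in each of which, as here, a carbon-hydrogen bond forms, a carbon-carbon bond breaks, a carbon-hydrogen bond breaks and a carbon-nitrogen single bond becomes a double bond. In the steps of one class the same bonds change and the same ones share an atom; the members have at most 10 non-hydrogen atoms. The reactant is a six-membered ring: from C1 it runs through C5, N6 and C9 to a carbon bearing a methyl group, then through a nitrogen bearing a hydrogen back to C1. C1 carries a methyl group and one hydrogen. C5 is a methylene carbon, and H5 is one of its two hydrogens. N6 bears no hydrogen and is joined to C9 by a double bond, and C9 carries one hydrogen. Three of the bonds to change meet at C5. The C1-C5 bond breaks, which opens the ring. The C5-H5 bond breaks and the C1-H5 bond forms. The C5-N6 bond rises to a double bond. The product is an open chain in which C1, now bearing the former H5, a second hydrogen and its methyl group, is part of an ethyl group on the nitrogen. C5 is a chain end with one hydrogen and a formal negative charge, and N6, double-bonded on both sides, carries a formal positive charge. In this class one molecule passes through the saddle point; level, geometries and harmonic frequencies: B3LYP-D3(BJ)/def2-SVP, gas phase; both barriers count from the minimum at the reactant end of the path. No vibration is ever at rest; what all of them keep at absolute zero is the zero-point energy, and its change enters the barrier. -4.9 kcal/mol: that is the correction of this step, whose barrier is 72.9 kcal/mol in electronic energy and 68.0 kcal/mol with zero-point energy. Four in five of 89 counted steps of the class show a correction from -5.6 kcal/mol to -4.2 kcal/mol, median -5.0 kcal/mol; this step's correction lies inside that range. For a further step of the class: its electronic barrier less 5.0 kcal/mol, margin 0.8 kcal/mol: enough in at least four of five counted steps. Here: 72.9 kcal/mol less 5.0 kcal/mol leaves 67.9 kcal/mol, against 68.0 kcal/mol computed: 0.1 kcal/mol apart, inside the margin. On the same geometries the more reliable ωB97M-V/def2-TZVP gives this step an electronic barrier of 82.8 kcal/mol.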